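The forecaster reasoned on sight of the structures that the two ends would be close relatives. The step as drawn is `C[C@:7]1([C:4](=O)c2ccccc2F)[CH:2]=[CH:9][CH:6]=[CH:3]1>>C[C:7]1=[CH:3][CH:6]=[CH:9][C@@H:2]1[C:4](=O)c1ccccc1F`.

On the left sits a ring of five carbons. C7 is the ring carbon that holds the methyl group and the carbonyl carbon C4, and C4 carries a benzene ring with one fluorine on it. The double bonds of the five-membered ring are drawn at C2-C9 and C6-C3. C4-C7 breaks and C4-C2 forms, so the carbonyl carbon moves from C7 to its ring neighbour C2. C7-C3 rises to a double bond, and C9-C6 rises to a double bond. C2-C9 drops to a single bond, and C6-C3 drops to a single bond. The methyl group stays on C7, and C2 keeps its hydrogen.

The step drawn here, read from left to right, is a [1,5]-sigmatropic shift of an acyl group around a cyclopentadiene ring.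

The forecaster reasoned that a migrating acyl group would be a special case. Its carbonyl system should overlap with the ring system while C4 bridges C7 and C2. That overlap should steady the transition state beyond anything an alkyl or hydrogen migration would allow. The forecaster expected the carbonyl carbon to take up electron density from the diene as the old bond loosened. The fluorinated ring should help slightly, and the methyl group on C7 should add a little push. The forecaster concluded that the barrier would stand well below that of a methyl shift on such a ring.

The forecaster expected a close to symmetric transition state because the step should be nearly degenerate. The forecaster pictured C4 perched between C7 and C2 with both partial bonds stretched to roughly the same length. The forecaster judged that the forming bond to C2 would be slightly longer than the breaking bond to C7. The reactant side was thought to be marginally less stable. The forecaster mistakenly thought that the aryl ketone should want to keep some conjugation with the ring it was leaving, but it is joined to that ring through the saturated carbon C7 and has no such conjugation to keep. The forecaster concluded that the transition state would be central.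

Now for the calculation, where the level is ωB97M-V/def2-TZVP//B3LYP-D3(BJ)/def2-SVP in the gas phase and the energies are given in enthalpy, unless something else is named; a barrier is counted from the minimum at the reactant end of the path. The balance between the two ends of the step comes out as a -1.6 kcal/mol reaction energy in enthalpy between the minima at the two ends of the path at ωB97M-V/def2-TZVP//B3LYP-D3(BJ)/def2-SVP in the gas phase.

How high is the climb between them? The calculation gives an 18.9 kcal/mol barrier in enthalpy above the minimum at the reactant end of the path at ωB97M-V/def2-TZVP//B3LYP-D3(BJ)/def2-SVP in the gas phase. The blind forecast of 19.0 kcal/mol for the barrier in enthalpy above the minimum at the reactant end of the path at ωB97M-V/def2-TZVP//B3LYP-D3(BJ)/def2-SVP in the gas phase was 0.1 kcal/mol too high, which counts as a hit.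

As for the route, the path runs in one stage.

The next thing a chemist wants is the geometry at the top, starting with the bond being made. The optimised structure has a C4-C2 distance of 1.88 Å at the transition state, on the way to a C4-C2 distance of 1.54 Å at the product end of the path. The blind forecast of 2.20 Å for C4-C2 at the transition state was 0.32 Å too long.

Then comes the bond being broken. It starts from a C4-C7 distance of 1.55 Å at the reactant end of the path and stands at a C4-C7 distance of 1.88 Å at the transition state. The forecast of 2.15 Å for C4-C7 was 0.27 Å too long.

How far have the bonds come by that point? The charges are IAO charges and the bond orders are of Wiberg's kind, in the IAO basis, at B3LYP-D3(BJ)/def2-SVP. In the ring, the computed structure has C7-C3 with a bond order of 1.29 at the transition state and C9-C6 with a bond order of 1.43, the pair drawn double in the product. The pair drawn double in the reactant stand as C2-C9 with a bond order of 1.33 at the transition state and C6-C3 with a bond order of 1.45. For the two bonds to the carbonyl carbon, the same structure has C4-C2 with a bond order of 0.45 and C4-C7 with a bond order of 0.44. C4-C2 has made 46% of its change in bond order, and C4-C7 has made 52% of its change in bond order. On average the two forming and breaking bonds stand at 49% of their change in bond order. The blind forecast that the transition state would be central holds: the transition state is central.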